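Two bonds have to change in the step `c1coc(C2CC[C:1](=[O+:5][O-:7])[CH2:4]C2)c1>>c1coc([C@H]2CC[C:1]([O:5][OH:7])=[CH:4]C2)c1`: H4-O7 forms and H4-C4 breaks. The step drawn here, read from left to right, is a 1,4-shift of a hydrogen from the syn alkyl group of a carbonyl oxide to its end oxygen. The reactant is a carbonyl oxide built on a six-membered carbon ring, and that ring carries a furyl group, joined through the furan carbon next to the furan oxygen. C1 is the ring carbon opposite the one bearing the furyl group. It is double-bonded to O5, which carries a formal positive charge and is bonded in turn to O7, which carries a formal negative charge. C4 is a ring methylene next to C1, and H4 is one of its two hydrogens. The product is neutral: O7 now bears the former H4, and C1 bears a hydroperoxide group through O5. C1-O5 drops to a single bond, and C4-C1 rises to a double bond. The ring is now a cyclohexene, with one hydrogen on C4, and its furyl-bearing carbon is drawn with a defined configuration. On geometries from B3LYP-D3(BJ)/def2-SVP throughout: electronic energies in the gas phase, with barriers from the reactant at its lowest located minimum. Between B3LYP-D3(BJ)/def2-SVP and ωB97M-V/def2-TZVP this step's barrier moves by -0.4 kcal/mol: from 15.7 kcal/mol to 15.3 kcal/mol. In its class the 63 steps computed alike have a median move of 0.0 kcal/mol; eight of ten of those steps lie between -0.9 kcal/mol and +0.8 kcal/mol: this step lies inside that span. The class's median move, 0.0 kcal/mol, is slight, and the allowance is what counts; the class's median added to the barrier at B3LYP-D3(BJ)/def2-SVP estimates the barrier at ωB97M-V/def2-TZVP for a next step computed alike, 0.9 kcal/mol being the allowance: it held in eight of ten or more of these steps. By themselves this step's two barriers differ by 0.4 kcal/mol; with the median added the sum reads 15.7 kcal/mol and misses by 0.4 kcal/mol: within the allowance. This step is not among the 63 steps counted.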